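`[Au+:5]<-1(<-[C:8]2N(C=CN2c2c(C)cccc2C)c2c(cccc2C)C)<-[C:7](#[C:6]1c1cc(cc(C(=[O:9])CCNC(C2CCCCC2)=[O:1])c1[NH2:4])OC)C`

The organic partner is an aryl alkyne held side-on on Au5 through C6 and C7, with a methyl group on C7 and an amino group, N4 with H4a and H4b, on the ring carbon next to the one bearing C6. The ring carbon beyond N4 bears a ketone with O9, whose chain runs through an amide with O1 to a cyclohexyl group, and a methoxy group sits on the same ring. The step reads: `[Au+:5]<-1(<-[C:8]2N(C=CN2c2c(C)cccc2C)c2c(cccc2C)C)<-[C:7](#[C:6]1c1cc(cc(C(=[O:9])CCNC(C2CCCCC2)=[O:1])c1[NH2:4])OC)C>>[Au:5]([C:6]1=[C:7]([NH2+:4]c2c1cc(cc2C(=[O:9])CCNC(C1CCCCC1)=[O:1])OC)C)<-[C:8]1N(c2c(C)cccc2C)C=CN1c1c(cccc1C)C`. What happens here is the attack of an ortho heteroatom on an aryl alkyne bound to gold. In the starting complex Au5 bears a dixylyl imidazolylidene carbene, and the complex carries a single positive charge, and no counterion was included. Energies and geometries stem from OrbMol v2, which is a neural network potential. In the drawing C7-N4 forms while Au5-C7 breaks. The other steps of the cycle were not computed. The new ring holds N4, C7, C6 and the aryl carbons bearing N4 and C6, and gold stays on C6.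

The forecaster saw the structures, the type of step, the method and a remark on the start, and no number. The forecaster took the carbene for a strong donor on a cationic gold centre, with xylyl flanks that shielded the metal without reaching the alkyne. It reasoned that gold, holding C6 and C7 side-on, polarised the triple bond, and that C7, though it carried only a methyl group, could bear enough positive charge to act as an electrophile, the donor tempering this pull only slightly. N4 it judged a poor nucleophile: an aniline nitrogen whose lone pair ran into the ring and toward the ortho ketone, with O9 also taking a hydrogen bond from it. It reasoned that attack had to twist the nitrogen out of that conjugation and break this hydrogen bond, that the methoxy group offered little help, and that the endo closure forced an awkward approach as the alkyne bent, which led it to a moderate barrier. For the product, a vinyl gold with a protonated tetrahedral nitrogen, it weighed the strong carbon-gold bond at C6, the new bond from C7 to N4 and a hydrogen bond to O9 against the lost conjugation and the ammonium penalty, and it called the step mildly uphill in the gas phase. It judged that an uphill step suggested a somewhat late saddle point, with the new bond well advanced and gold slipping onto C6.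

OrbMol v2 was fitted to ωB97M-V/def2-TZVPD, and a small network trained at this level on similar steps corrected the electronic energies. The electronic energies hold no zero-point energy. Counting starts at the starting minimum, with gas-phase electronic energy. The path crosses a saddle point 6.8 kcal/mol above the start. One starting conformer stands behind the barrier. The step ends 26.4 kcal/mol below its start, which leaves 33.2 kcal/mol for the reverse step.

At the top C7-N4 is 2.39 Å, at the finish 1.49 Å. Au5-C7 moves from 2.23 Å through 2.58 Å at the top to 3.04 Å, and Au5-C6 is 2.25 Å at the outset, 2.09 Å at the top and 2.04 Å at the finish. At the top C6-C7 is 1.25 Å; it is 1.23 Å at the outset and 1.34 Å at the finish. The angle Au5-C6-C7 goes from 73° through 98° at the top to 127°. C8 is the carbene carbon, and the angle C8-Au5-C6 passes from 178° at the top to 177° at the finish. The contact H4a···O1 goes from 3.3 Å at the outset to 2.0 Å at the top and to 1.7 Å at the finish. At the outset H4b···O9 is 1.9 Å, at the top 2.2 Å, at the finish 2.4 Å.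

The forecast can now be read against these figures. The guess for the barrier, 17.0 kcal/mol, lay 10.2 kcal/mol too high. For end minus start the guess was 3.0 kcal/mol, 29.4 kcal/mol too high. On C7-N4 in the transition state the forecaster gave 1.95 Å, which is 0.44 Å too short, and on Au5-C7 at the saddle the forecaster said 2.55 Å, which is 0.03 Å too short.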